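The 3,5-difluorophenyl member is `C[C:2]1(C)[CH:7]=[C:8](c2cc(F)cc(F)c2)[CH:5]=[CH:6][S:4]1>>C[C:2](C)=[CH:7]/[C:8](c1cc(F)cc(F)c1)=[CH:5]\[CH:6]=[S:4]`, and the 1,3-dioxolan-2-yl member is `C[C:2]1(C)[CH:7]=[C:8](C2OCCO2)[CH:5]=[CH:6][S:4]1>>C[C:2](C)=[CH:7]/[C:8](C1OCCO1)=[CH:5]\[CH:6]=[S:4]`.

The two reactions shown share their class: either one, taken from left to right as drawn, is a six-electron ring opening of a 2H-thiopyran, in which the bond from sulfur to the saturated ring carbon breaks, to an open-chain thiocarbonyl compound with a cis middle double bond.

Both reactions share one ring skeleton on the left and one chain skeleton on the right, and the labels run alike through them. Each left-hand side is a six-membered ring of one sulfur atom and five carbon atoms. In it, S4 is bonded to C6 and to C2, C2 is the saturated ring carbon and bears two methyl groups, and the ring double bonds are C7-C8 and C5-C6. Each right-hand side is an open chain that runs from C2, with its two methyl groups, through C7, C8, C5 and C6 to a terminal sulfur atom, S4. The S4-C2 bond breaks, and the ring is gone. S4-C6 rises to a double bond, C2-C7 rises to a double bond, and C8-C5 rises to a double bond. C7-C8 drops to a single bond, and C5-C6 drops to a single bond.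

One group differs between the members, and it stands on C8 on both sides of each reaction. In the 3,5-difluorophenyl member, C8 carries a benzene ring with two fluorine atoms. In the 1,3-dioxolan-2-yl member, C8 carries a five-membered ring of three carbon atoms and two oxygen atoms, attached through the carbon between the two oxygens. C7-C8 and C8-C5 meet at C8, so the group stands on an atom whose bonds change. The broken bond lies further off: C7 stands between C8 and C2, and C5 and C6 stand between C8 and S4.

Two reaction energies within 1.0 kcal/mol of each other are too close to call; otherwise the more negative one is named as the lower; the structures of reactants and products were optimised once, at B3LYP-D3(BJ)/def2-SVP, and both levels use them; what is compared throughout is the electronic reaction energy in the gas phase; both reaction energies are defined alike: the difference between the reactant and the product, each at its lowest located minimum, with the left-hand side subtracted.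

Taken at B3LYP-D3(BJ)/def2-SVP, the reaction energy is 13.2 kcal/mol in the 3,5-difluorophenyl member's case and 14.7 kcal/mol in the 1,3-dioxolan-2-yl member's; the difference comes to 1.5 kcal/mol, and the lower value belongs to the 3,5-difluorophenyl member.

For the reaction energy at B3LYP-D3(BJ)/def2-TZVP the calculation returns 12.2 kcal/mol for the 3,5-difluorophenyl member and 13.7 kcal/mol for the 1,3-dioxolan-2-yl member; the difference comes to 1.5 kcal/mol, and the lower value belongs to the 3,5-difluorophenyl member.

The difference, the 1,3-dioxolan-2-yl member's reaction energy less the 3,5-difluorophenyl member's, is what a formal exchange would cost or give: the 1,3-dioxolan-2-yl member's reaction forwards together with the 3,5-difluorophenyl member's backwards.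

The step from B3LYP-D3(BJ)/def2-SVP to B3LYP-D3(BJ)/def2-TZVP changes the reaction energy of the 3,5-difluorophenyl member by -1.0 kcal/mol and that of the 1,3-dioxolan-2-yl member by -1.0 kcal/mol; the difference is +1.5 kcal/mol both times: unchanged to the tenth.

In this class, where 263 pairs of 242 reactions are counted, the median shift of a reaction energy is 0.6 kcal/mol in size, the median change of a difference 0.4 kcal/mol; eight in ten differences change by 0.7 kcal/mol or less; ranking is possible at B3LYP-D3(BJ)/def2-SVP for 222 pairs: at B3LYP-D3(BJ)/def2-TZVP the ranking comes out the same in 216, opposite in none, too close to call in 6; this pair is one of the pairs counted for the class.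

For a pair of the class that was not counted, estimate the difference at B3LYP-D3(BJ)/def2-TZVP by the one at B3LYP-D3(BJ)/def2-SVP; eight times out of ten the two lie within 0.7 kcal/mol; in 216 of the 222 ranked pairs the lower member stays the same; single reaction energies are shifted more, but less than twice as much: 0.6 kcal/mol against 0.4 kcal/mol in the median; the counts compare one setting with the other and give no verdict on either level.

In this pair the difference is the same to the tenth at both settings, within the rule's 0.7 kcal/mol; the 3,5-difluorophenyl member stays the lower member, at B3LYP-D3(BJ)/def2-SVP and at B3LYP-D3(BJ)/def2-TZVP.

How often such an estimate holds was counted on some computed cases of the class; for further cases it may hold less often.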